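One bond has to break and one has to form in `CC/[C:10](=[CH:4]/[N-:9][N+:3]#[C:1]C)[CH3:8]>>CC[C:10](/[CH:4]=[N:9]\[N:3]=[CH:1]\C)=[CH2:8]`: H8-C8 breaks and H8-C1 forms. The step drawn here, read from left to right, is a [1,6] shift of hydrogen from a methyl group, cis to the dipole on the far carbon of the vinyl group, to the nitrile carbon of an N-vinyl nitrile imine, giving an azine. This shift is one of two rival steps of this nitrile imine, and this calculation does not show it to beat the other, ring closure to a 4H-pyrazole.

Start with what the drawing shows. On the left, C10 carries an ethyl group and the methyl carbon C8, and it is double-bonded to C4. C4 bears one hydrogen and is bonded to N9, which holds the formal negative charge. N9 is bonded to N3, which holds the formal positive charge, and N3 is triply bonded to C1. C1 bears a methyl group. H8 is one of the three hydrogens on C8. On the right, the formal charges are gone. The former H8 stands on C1, which keeps its methyl group and has a double bond to N3. C8 has become a methylene end. The rest of the drawing has to shift as well: C8-C10 rises to a double bond, C10-C4 drops to a single bond, and C4-N9 rises to a double bond. N3-C1 is drawn triple on the left and double on the right. A drawing gives two end structures, and the path between them has to come from the calculation.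

The setting, unless another is named: electronic energy, B3LYP-D3(BJ)/def2-SVP, the gas phase, with a barrier measured from the minimum at the reactant end of the path. The bond orders are of Wiberg's kind, in the IAO basis.

H8 is the atom to watch. What do H8-C1 and H8-C8 show near the start of the stretch? The point at 5% of the stretch of the path in which the bonds change has an electronic energy at B3LYP-D3(BJ)/def2-SVP in the gas phase of 9.6 kcal/mol above the minimum at the reactant end of the path, with 1.96 Å for H8-C1 (bond order 0.06), 1.11 Å for H8-C8 (0.89).

C1 has to take H8 and C8 has to give it up. What do H8-C1 and H8-C8 show close to the middle of the stretch? The point at 49% of that stretch has an energy of 20.5 kcal/mol, with 1.43 Å for H8-C1 (bond order 0.37), 1.30 Å for H8-C8 (0.55). In the calculation, at 49% of that stretch the path is not yet at its end: the energy there lies 42.5 kcal/mol above the minimum at the product end of the path. The calculation gives a -22.0 kcal/mol reaction energy between the minima at the two ends of the path, in electronic energy at B3LYP-D3(BJ)/def2-SVP in the gas phase.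

Where does the transition state lie? The transition state lies at 52% of the stretch of the path in which the bonds change. How high does that transition state stand? The climb comes out as a barrier of 20.7 kcal/mol above the minimum at the reactant end of the path, in electronic energy at B3LYP-D3(BJ)/def2-SVP in the gas phase. Beside it stands a barrier of 22.8 kcal/mol above the minimum at the reactant end of the path, in electronic energy at ωB97M-V/def2-TZVP//B3LYP-D3(BJ)/def2-SVP in the gas phase. The path runs in one stage.

How much of the change in H8-C8 and H8-C1 is made at the transition state? The two forming and breaking bonds have made 47% of their change in bond order at the transition state, on average: by that measure (under 40% early, over 60% late) it is central; where it lies on the way, in per cent of the stretch, is another measure.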